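We begin at the reactant end of the path, with two separate molecules on the board and every bond as drawn. Here is the whole step, labels included: `C[CH:4]=[N+:1]=[N-:7].Clc1ccc(C[C:3]#[CH:2])cc1>>C[C@@H:4]1[N:1]=[N:7][CH:2]=[C:3]1Cc1ccc(Cl)cc1`. The step drawn here, read from left to right, is a 1,3-dipolar cycloaddition of a diazo compound to an alkyne.

Take the molecule on the left, `C[CH:4]=[N+:1]=[N-:7]`. C4 carries a methyl group and one hydrogen, and it is joined to N1, which is joined in turn to the terminal nitrogen N7. N1 bears a formal positive charge and N7 a formal negative charge. Now the molecule beside it, `Clc1ccc(C[C:3]#[CH:2])cc1`. C2 is the terminal alkyne carbon with its hydrogen, and C3 is the internal alkyne carbon, which carries a methylene group and, beyond it, a benzene ring with chlorine at the para position. C2 and C3 are the two ends of the alkyne, and C4 and N7 are the two ends of the chain through N1, so the ends can meet in pairs and close a ring.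

On the right of the arrow stands `C[C@@H:4]1[N:1]=[N:7][CH:2]=[C:3]1Cc1ccc(Cl)cc1`. We count its ring: C4, N1, N7, C2 and C3, five atoms. Two bonds form: C4-C3 joins the carbon of the diazo compound to the internal alkyne carbon, and N7-C2 joins the terminal nitrogen to the terminal alkyne carbon. C4-N1 drops to a single bond, and C3-C2, a triple bond on the left, stands as a double bond in the ring. C4 becomes a stereocentre, carrying the methyl group, a hydrogen, N1 and C3.

We now walk the path, and we fix our terms for the walk: the setting, unless another is named: electronic energy, B3LYP-D3(BJ)/def2-SVP, the gas phase; a barrier is measured from the complex of the two partners. By bond order is meant the Wiberg bond order in the IAO basis.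

In the calculation, with our eyes on C4-C3 and N7-C2, the point at 26% of the stretch of the path in which the bonds change has an electronic energy at B3LYP-D3(BJ)/def2-SVP in the gas phase of 16.6 kcal/mol above the complex of the two partners, with 2.35 Å for C4-C3 (bond order 0.22), 2.37 Å for N7-C2 (0.20).

Where does the transition state lie? The transition state lies at 32% of the stretch of the path in which the bonds change.

How high does it stand? That saddle point carries a barrier of 17.2 kcal/mol at B3LYP-D3(BJ)/def2-SVP in the gas phase, in electronic energy, above the complex of the two partners. Beside it stands a barrier of 19.1 kcal/mol at ωB97M-V/def2-TZVP//B3LYP-D3(BJ)/def2-SVP in the gas phase, in electronic energy, above the complex of the two partners.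

Does this transition state count as early or late? Early or late is judged here by the bond orders: on average the two forming bonds have come 26% of their way at the transition state (early under 40%, late over 60%), which makes it early; the place on the way, in per cent of the stretch, is a second measure.

We go back to C4-C3 and N7-C2 in the calculation: the point at 52% of the stretch of the path in which the bonds change has an electronic energy at B3LYP-D3(BJ)/def2-SVP in the gas phase of 9.3 kcal/mol above the complex of the two partners, with 2.02 Å for C4-C3 (bond order 0.61), 2.11 Å for N7-C2 (0.53).

The path goes on beyond the point at 52% of that stretch: the energy there is still 59.6 kcal/mol above the minimum at the product end of the path. For the whole step the calculation gives a reaction energy of -50.3 kcal/mol at B3LYP-D3(BJ)/def2-SVP in the gas phase, in electronic energy, between the minima at the two ends of the path.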